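How far along its path does the saddle point of this step lie, and where does that place the step among the steps of its class?

At the reactant end of the path, before any bond has started to change, stands the open chain on the left of this reaction: `C/[N:6]=[C:3](\c1ccc(-c2ccc(Cl)cc2)cc1)[N:9]=[N+:2]=[N-:5]>>C[n:6]1[c:3](-c2ccc(-c3ccc(Cl)cc3)cc2)[n:9][n:2][n:5]1`. As drawn, from left to right, this step is an azide-tetrazole ring closure.

The reactant `C/[N:6]=[C:3](/[N:9]=[N+:2]=[N-:5])c1ccc(-c2ccc(Cl)cc2)cc1` has its reacting atoms in a chain of five: N6, C3, N9, N2 and N5. N6 carries a methyl group and is joined to C3 by a double bond. C3 carries two other groups, the azide through N9 and an aryl group. That aryl group is a phenyl ring bound to C3, with a second phenyl ring in its para position, and the second ring carries a chlorine atom in its own para position. The azide runs from N9 through N2 to N5, with double bonds as drawn; N2 bears the positive formal charge and N5 the negative one. N5 stands at the end of the chain and carries no substituent. The methyl group, the two phenyl rings and the chlorine atom keep their bonds as drawn.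

Now the changes. One bond forms: N6-N5, a new bond that joins the nitrogen bearing the methyl group to the terminal nitrogen of the azide. No bond breaks as drawn. Three other bonds change their order. Written with localised bonds, C3-N9 rises to a double bond and N6-C3 drops to a single bond. The third, N9-N2, also drops to a single bond; N2-N5, which stays double when so written, is the terminal bond of the azide in the reactant and a ring bond in the product.

The product `C[n:6]1[n:5][n:2][n:9][c:3]1-c1ccc(-c2ccc(Cl)cc2)cc1` holds a five-membered ring of four nitrogens and one carbon, and it carries no formal charges. In that ring the methyl group stands on N6, beside the new bond, and the aryl group stands on C3, between N6 and N9.

Energies are electronic, at B3LYP-D3(BJ)/def2-SVP in the gas phase, counted from the minimum at the reactant end of the path; how far a bond has come means the share made of its change in Wiberg bond order between the path's two ends. 13.0 kcal/mol is the barrier, -18.1 kcal/mol the reaction energy. The saddle point in numbers: N6-N5 2.20 Å (bond order 0.32). At the saddle point the forming bond has come 23% of its way; its class, 382 steps computed alike, has a median of 36%, with eight of ten from 23% to 39%: this step lies at the lower edge of that span, within a point of its end. Of these steps the half with a reaction energy of +0.9 kcal/mol or under has its saddle points at a median of 25%, the other half at 38%: in this class the bonds have come less far at the saddle points of the steps with the lower reaction energies; this step is of the half with the lower reaction energies. Three classes computed alike, in the order of their median reaction energies, each with that median and with the median of how far the bonds have come at its saddle points: 258 steps of the kind a 1,3-dipolar cycloaddition of an azomethine ylide to an alkene: -43.0 kcal/mol, 27%; 142 steps of the kind a loss of carbon dioxide from a beta-lactone ([2+2] cycloreversion to an alkene): -14.7 kcal/mol, 59%; this step's own class, 382 steps: +0.9 kcal/mol, 36%. A next step of this step's class has 13 points to allow for around the class's median: eight of ten or more of its steps keep within that; less far the lower that next step's reaction energy. At the more reliable ωB97M-V/def2-TZVP the median reaction energy for this step's class would be about -5 kcal/mol in place of +0.9 kcal/mol, so over half of the steps counted for it are downhill, not uphill.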